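Here is the step, and you start by looking at what sits on its reacting atoms: `FC(F)(F)[C:2]#[C:1][CH2:6][S:5][CH:3]=[CH2:7]>>FC(F)(F)[C:2]([CH2:7][CH:3]=[S:5])=[C:1]=[CH2:6]`. C2 carries the trifluoromethyl group and is joined by a triple bond to C1. C1 holds the methylene C6, and C6 is bonded to the sulfur, S5. S5 is also bonded to C3, the inner carbon of a vinyl group whose end is the methylene C7.

What must change to reach the right-hand side? C7-C2 forms and S5-C6 breaks. C3-S5 rises to a double bond, C6-C1 rises to a double bond, C7-C3 drops to a single bond, and C1-C2 goes from triple to double as drawn.

The step drawn here, read from left to right, is a propargyl Claisen-type [3,3]-sigmatropic rearrangement to an allene.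

At the saddle point the reacting atoms form a ring of six atoms: C2, C1, C6, S5, C3 and C7. That saddle point and the minima on both sides were optimised at B3LYP-D3(BJ)/def2-SVP, and every other level you meet in this case is a single point on those geometries.

So what do you want to know? How high is the barrier, what is the reaction energy, and how far apart do the levels put them?

One convention comes before any energy: unless something else is named, barriers are counted from the reactant at its lowest located minimum and given in electronic energy, in the gas phase, at B3LYP-D3(BJ)/def2-SVP.

Start where the geometries come from. The calculation gives a barrier of 18.7 kcal/mol in electronic energy above the reactant at its lowest located minimum at B3LYP-D3(BJ)/def2-SVP in the gas phase, and beside it stands a -13.7 kcal/mol reaction energy in electronic energy between the reactant and the product, each at its lowest located minimum at B3LYP-D3(BJ)/def2-SVP in the gas phase.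

Now take the basis sets, one after another. What do you get from B3LYP-D3(BJ)/def2-TZVP? On those geometries it comes to a barrier of 20.0 kcal/mol in electronic energy above the reactant at its lowest located minimum at B3LYP-D3(BJ)/def2-TZVP//B3LYP-D3(BJ)/def2-SVP in the gas phase, together with a -10.0 kcal/mol reaction energy in electronic energy between the reactant and the product, each at its lowest located minimum at B3LYP-D3(BJ)/def2-TZVP//B3LYP-D3(BJ)/def2-SVP in the gas phase. Set against B3LYP-D3(BJ)/def2-SVP, B3LYP-D3(BJ)/def2-TZVP//B3LYP-D3(BJ)/def2-SVP raises the barrier, counted from the reactant at its lowest located minimum, by 1.3 kcal/mol; both barriers are in electronic energy in the gas phase.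

And B3LYP/6-31G(d)? On the same geometries you find a barrier of 19.2 kcal/mol in electronic energy above the reactant at its lowest located minimum at B3LYP/6-31G(d)//B3LYP-D3(BJ)/def2-SVP in the gas phase, along with a -13.9 kcal/mol reaction energy in electronic energy between the reactant and the product, each at its lowest located minimum at B3LYP/6-31G(d)//B3LYP-D3(BJ)/def2-SVP in the gas phase. Set against B3LYP-D3(BJ)/def2-SVP, B3LYP/6-31G(d)//B3LYP-D3(BJ)/def2-SVP moves the barrier, counted from the reactant at its lowest located minimum, by 0.5 kcal/mol: the two values count as about the same; both barriers are in electronic energy in the gas phase.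

Two other functionals remain. Take M06-2X/6-311+G(d,p): here you read a barrier of 21.9 kcal/mol in electronic energy above the reactant at its lowest located minimum at M06-2X/6-311+G(d,p)//B3LYP-D3(BJ)/def2-SVP in the gas phase, and next to it a -11.4 kcal/mol reaction energy in electronic energy between the reactant and the product, each at its lowest located minimum at M06-2X/6-311+G(d,p)//B3LYP-D3(BJ)/def2-SVP in the gas phase. Set against B3LYP-D3(BJ)/def2-SVP, M06-2X/6-311+G(d,p)//B3LYP-D3(BJ)/def2-SVP raises the barrier, counted from the reactant at its lowest located minimum, by 3.2 kcal/mol; both barriers are in electronic energy in the gas phase.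

What about ωB97X-D/def2-SVP, the last of the set? On those geometries it carries a barrier of 23.7 kcal/mol in electronic energy above the reactant at its lowest located minimum at ωB97X-D/def2-SVP//B3LYP-D3(BJ)/def2-SVP in the gas phase, with a -14.3 kcal/mol reaction energy in electronic energy between the reactant and the product, each at its lowest located minimum at ωB97X-D/def2-SVP//B3LYP-D3(BJ)/def2-SVP in the gas phase. Set against B3LYP-D3(BJ)/def2-SVP, ωB97X-D/def2-SVP//B3LYP-D3(BJ)/def2-SVP raises the barrier, counted from the reactant at its lowest located minimum, by 5.0 kcal/mol; both barriers are in electronic energy in the gas phase.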